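Start from what the drawing shows at the reacting atoms: `O=c1o[cH:9][cH:1][cH:5][c:2]1C(F)(F)F.c1ccc([C:8]#[CH:3])nc1>>O=C1O[C@@H:9]2[CH:1]=[CH:5][C@@:2]1(C(F)(F)F)[C:8](c1ccccn1)=[CH:3]2`. The step drawn here, read from left to right, is a Diels-Alder reaction of a 2-pyrone with an alkyne.

Which groups sit on the four carbons that take up new bonds? In the pyrone, C2 bears the trifluoromethyl group and is joined to the carbonyl carbon of the ring, and C9 bears a hydrogen and the ring oxygen. In the alkyne, C8 bears a pyridine ring, joined through the ring carbon next to the nitrogen, and C3 bears a hydrogen.

What lies between those atoms? The pyrone is a six-membered ring of five carbons and one oxygen. Its carbons run from the ring oxygen through C9, C1, C5 and C2 to the carbonyl carbon. This stretch is written with double bonds at C1-C9 and C2-C5 and a single bond at C5-C1. The alkyne has its triple bond at C8-C3, with C3 at the open end.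

Which bonds form? Two bonds form: C2-C8 and C9-C3. The carbon with the trifluoromethyl group meets the carbon with the pyridine ring, and the carbon with the ring oxygen meets the alkyne's end carbon.

Which bonds change their order? C1-C9 drops to a single bond, and C2-C5 drops to a single bond. C5-C1 rises to a double bond. C8-C3 drops to a double bond.

What is new in the product? It is a bridged bicycle: C2-C8 and C9-C3 close a new six-membered ring of carbon atoms, and the lactone stays as a bridge from C2 to C9. C2 now bears four carbon neighbours, and C9 bears the ring oxygen, a hydrogen and two carbons.

Counted from the separated molecules: electronic energies, gas phase, geometries from B3LYP-D3(BJ)/def2-SVP throughout. This step's barrier is 14.2 kcal/mol at B3LYP-D3(BJ)/def2-SVP and 18.8 kcal/mol at B3LYP-D3(BJ)/def2-TZVP: it moves by +4.6 kcal/mol. In its class, 30 steps computed alike, the same change comes to +3.6 kcal/mol in the median and to between +3.1 kcal/mol and +4.8 kcal/mol in eight of ten: this step lies inside that span. The barrier at B3LYP-D3(BJ)/def2-SVP with the class's median added came within 1.2 kcal/mol of the barrier at B3LYP-D3(BJ)/def2-TZVP in eight of ten or more of these steps: allow for as much on a next step of the class. For this step too the sum came within the allowance: 17.8 kcal/mol, 1.0 kcal/mol from its barrier at B3LYP-D3(BJ)/def2-TZVP; taken as it is, the barrier at B3LYP-D3(BJ)/def2-SVP misses that at B3LYP-D3(BJ)/def2-TZVP by 4.6 kcal/mol; this step is one of the 30 steps counted.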